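What barrier and what transition state belong to the step `FC(F)(F)/[C:7](=[CH:3]/[C:9](c1ccccn1)=[O:6])[O:4][SiH3:2]>>FC(F)(F)[C:7](/[CH:3]=[C:9](/c1ccccn1)[O:6][SiH3:2])=[O:4]`?

On seeing these structures the forecaster thought that the silyl group would simply pass from O4 to O6 while the double bonds of the chain shifted. As drawn, from left to right, this step is a 1,5-shift of a silyl group between the two oxygens of a silyl enol ether of a 1,3-dicarbonyl compound.

The drawing gives the atoms to follow. In the reactant, Si2 is bonded to O4 and O4 is bonded to C7, which also bears the trifluoromethyl group. C7 is double-bonded to C3, C3 is bonded to C9, and C9 bears the pyridine ring and the carbonyl oxygen O6. Silicon carries three hydrogens on both sides, and the pyridine ring and the trifluoromethyl group stay on their carbons. On the way to the product, O6-Si2 forms and O4-Si2 breaks. C7-O4 rises to a double bond and O6-C9 drops to a single bond. C9-C3 rises to a double bond and C3-C7 drops to a single bond.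

The forecaster pictured silicon as briefly five-coordinate between the two oxygens. It reasoned that silicon would expand its coordination readily and that the oxygen lone pairs would be well placed. The forecaster argued that the carbon framework would hardly move, so the shift should be intrinsically easy. It reasoned that the electrons would redistribute through the conjugated chain. The forecaster assumed that the trifluoromethyl group would be better off on the enol carbon C7 than on a carbonyl carbon. It expected a trifluoromethyl ketone to be destabilized, so the product should lie above the reactant. Both silicon-oxygen distances should be stretched at the transition state. This bias should leave O4-Si2 a little longer than O6-Si2. The forecaster inferred a value for the barrier from the intrinsic ease of the shift and this uphill bias. The forecaster concluded that a near-symmetric geometry would make the transition state central.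

What remains to settle are the distances, the progress of the bonds and the height of the barrier. In the calculation, the path runs in one stage. The two optimised minima carry O4-Si2 at 1.72 Å at the reactant end of the path and O6-Si2 at 1.72 Å at the product end of the path.

Between these minima lies the saddle point. The saddle structure shows O4-Si2 at 1.91 Å at the transition state. The forecast of 2.05 Å for O4-Si2 was 0.14 Å too long, which counts as a hit. On the other side of silicon the optimised structure holds O6-Si2 at 1.91 Å. The forecast of 1.97 Å for O6-Si2 was 0.06 Å too long, which counts as a hit. Side by side, O6-Si2 at the transition state, 1.91 Å, and O4-Si2, 1.91 Å, are about the same.

The next question is how far the bonds have come, and here the charges are IAO charges and the bond orders are of Wiberg's kind, in the IAO basis. The two bonds to silicon show O6-Si2 with a bond order of 0.46 at the transition state and O4-Si2 with a bond order of 0.47. Along the chain the saddle structure has C9-C3 with a bond order of 1.29 and C3-C7 with a bond order of 1.41. The two carbon-oxygen bonds show C7-O4 with a bond order of 1.39 and O6-C9 with a bond order of 1.40. Among the charges stands a charge of -0.52 e on O4 at the reactant end of the path beside a charge of -0.45 e on O4 at the transition state. The other oxygen has a charge of -0.44 e on O6 at the reactant end of the path beside a charge of -0.46 e on O6 at the transition state. The migrating atom has a charge of 0.87 e on Si2 at the reactant end of the path beside a charge of 0.85 e on Si2 at the transition state.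

In terms of progress, O6-Si2 stands at 61% of its change in bond order, and O4-Si2 stands at 40% of its change in bond order. On average the two forming and breaking bonds stand at 50% of their change in bond order. The blind forecast that the transition state would be central holds: the transition state is central.

That leaves the energies, and energies are given in electronic energy at B3LYP-D3(BJ)/def2-SVP in the gas phase, unless something else is named, and a barrier is counted from the minimum at the reactant end of the path. The step carries a reaction energy in electronic energy between the minima at the two ends of the path at B3LYP-D3(BJ)/def2-SVP in the gas phase that comes to 1.0 kcal/mol. The climb comes out as a barrier in electronic energy above the minimum at the reactant end of the path at B3LYP-D3(BJ)/def2-SVP in the gas phase that comes to 6.6 kcal/mol. The blind forecast of 14.0 kcal/mol for the barrier in electronic energy above the minimum at the reactant end of the path at B3LYP-D3(BJ)/def2-SVP in the gas phase was 7.4 kcal/mol too high.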